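Before any number is trusted, what has to happen to the atoms? In `[H]/[N:9]=[C:8](\C)[C:3]12C[CH:2]1C2.[H][H]>>C[C:8]([NH2:9])=[C:3]1C[CH2:2]C1` two bonds form and two break. C2-Ha forms and N9-Hb forms, each taking one atom of the hydrogen molecule, and Hb-Ha breaks. C2-C3 breaks as well: it is the bond shared by the two three-membered rings of `[H]/[N:9]=[C:8](\C)[C:3]12C[CH:2]1C2`, and once it is gone a four-membered ring remains in `C[C:8]([NH2:9])=[C:3]1C[CH2:2]C1`. In the drawn structures C8-N9 drops to a single bond and C3-C8 rises to a double bond, so the imine ends as an amino group on an alkene carbon. At the saddle point the reacting atoms form a ring of six.

What must be known before a barrier for this step can be quoted? The level at which the structures were found, and from where the height is counted. Here what follows is electronic energy at B3LYP-D3(BJ)/def2-SVP in the gas phase wherever nothing else is named, with each barrier counted from the separated molecules. The saddle point and the minima on both sides were optimised at that level, and every other level is a single point on those structures.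

How does the number answer to the level, then? Take the same functional and basis set without the dispersion term: going from B3LYP-D3(BJ)/def2-SVP to B3LYP/def2-SVP//B3LYP-D3(BJ)/def2-SVP, in electronic energy in the gas phase, raises the barrier, counted from the separated molecules, by 3.7 kcal/mol. And with another functional and another basis set? There, going from B3LYP-D3(BJ)/def2-SVP to ωB97M-V/def2-TZVP//B3LYP-D3(BJ)/def2-SVP, in electronic energy in the gas phase, raises the barrier, counted from the separated molecules, by 8.2 kcal/mol.

What are the heights themselves? The geometry's own level yields a barrier of 45.4 kcal/mol in electronic energy above the separated molecules at B3LYP-D3(BJ)/def2-SVP in the gas phase. The single point beside it comes out as a barrier of 49.1 kcal/mol in electronic energy above the separated molecules at B3LYP/def2-SVP//B3LYP-D3(BJ)/def2-SVP in the gas phase. The remaining single point puts the same saddle point at a barrier of 53.6 kcal/mol in electronic energy above the separated molecules at ωB97M-V/def2-TZVP//B3LYP-D3(BJ)/def2-SVP in the gas phase.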